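Start with what is drawn. `FC(F)[C:5]#[N+:2][S-:7]` is a three-atom chain: C5 carries the difluoromethyl group and is joined to N2, N2 is joined to S7, N2 has the formal positive charge and S7 the formal negative one. C5-N2 is drawn as a triple bond. `COC(=O)O[CH:9]=[C:8](C)C` is an alkene with two different ends. C9 carries one hydrogen and the oxygen of the carbonate group, and C8 carries two methyl groups and no hydrogen.

The ends of the chain, C5 and S7, each have to bond to one alkene carbon, and there are two ways to pair them. Either product is drawn with a five-membered ring holding sulfur and nitrogen side by side. The methyl-bearing carbon at sulfur path is `FC(F)[C:5]#[N+:2][S-:7].COC(=O)O[CH:9]=[C:8](C)C>>COC(=O)O[C@@H:9]1[C:5](C(F)F)=[N:2][S:7][C:8]1(C)C`: C5-C9 forms and S7-C8 forms. The methyl-bearing carbon at carbon path is `FC(F)[C:5]#[N+:2][S-:7].COC(=O)O[CH:9]=[C:8](C)C>>COC(=O)O[C@H:9]1[S:7][N:2]=[C:5](C(F)F)[C:8]1(C)C`: C5-C8 forms and S7-C9 forms. On both paths the alkene bond between C8 and C9 drops to a single bond, and C5-N2 is drawn as a double bond in both products. In `COC(=O)O[C@@H:9]1[C:5](C(F)F)=[N:2][S:7][C:8]1(C)C`, C9 with its oxygen sits beside C5, and C8 with its methyl groups sits on S7. In `COC(=O)O[C@H:9]1[S:7][N:2]=[C:5](C(F)F)[C:8]1(C)C`, C9 has the oxygen and S7 on the same carbon, and C8 with its methyl groups sits beside C5.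

The forecaster reasoned that S7 would be the nucleophilic end and that C5 would be the electrophilic end. It thought that the difluoromethyl group would sharpen the electrophilic character of C5. The forecaster reasoned that the carbonate oxygen would push density onto C8 and give the filled alkene orbital its larger lobe there. The forecaster expected that this electronic match would pair C5 with C8 and S7 with C9. It thought that the two methyl groups on C8 would weigh against a bond to C5. The forecaster judged that the electronic match would outweigh them. The forecaster expected that the methyl-bearing carbon at carbon path would have the lower barrier.

What follows is electronic energy at ωB97M-V/def2-TZVP on geometries from B3LYP-D3(BJ)/def2-SVP in the gas phase wherever nothing else is named, with each barrier counted from the separated molecules. Concerning the two barriers, the blind forecast that the methyl-bearing carbon at carbon path would have the lower barrier does not hold: the barrier in electronic energy above the separated molecules at ωB97M-V/def2-TZVP//B3LYP-D3(BJ)/def2-SVP in the gas phase on the methyl-bearing carbon at carbon path, 8.2 kcal/mol, and that on the methyl-bearing carbon at sulfur path, 9.1 kcal/mol, are about the same.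

Now the saddle points themselves. The charges are IAO charges and the bond orders are of Wiberg's kind, in the IAO basis, at B3LYP-D3(BJ)/def2-SVP. How far have the new bonds come on each path?

C5-C9 has covered 31% of the way to its product bond order at the transition state of the methyl-bearing carbon at sulfur path, and S7-C8 has covered 25% of the way to its product bond order. C5-C8 has covered 28% of the way to its product bond order at the transition state of the methyl-bearing carbon at carbon path, and S7-C9 has covered 22% of the way to its product bond order. The transition state is early in both paths.

How do the two saddle points stand against each other? The barrier in electronic energy above the separated molecules at ωB97M-V/def2-TZVP//B3LYP-D3(BJ)/def2-SVP in the gas phase of the methyl-bearing carbon at sulfur path and that of the methyl-bearing carbon at carbon path lie 0.9 kcal/mol apart, which counts as about the same. The methyl-bearing carbon at carbon path and the methyl-bearing carbon at sulfur path lie too close to name a winner.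

Next, the charges, beginning with the two ends of the chain. The two paths are about the same in the charge on C5 and the charge on S7, all at the transition state. The alkene carbons are worth setting side by side. In the calculation this pair carries C9 with a charge of 0.00 e at the transition state of the methyl-bearing carbon at sulfur path and C8 with a charge of 0.04 e. On the other route the pair shows C8 with a charge of -0.01 e at the transition state of the methyl-bearing carbon at carbon path and C9 with a charge of 0.05 e.

Now the two ring products drawn above. The reaction energy in electronic energy between the separate, relaxed molecules of the two sides at ωB97M-V/def2-TZVP//B3LYP-D3(BJ)/def2-SVP in the gas phase on the methyl-bearing carbon at carbon path, -60.7 kcal/mol, is lower than that on the methyl-bearing carbon at sulfur path, -58.4 kcal/mol.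

One more pair of barriers goes in these notes. The barrier in electronic energy above the separated molecules at B3LYP-D3(BJ)/def2-SVP in the gas phase on the methyl-bearing carbon at sulfur path, 3.1 kcal/mol, is higher than that on the methyl-bearing carbon at carbon path, 1.7 kcal/mol.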